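A: The step as drawn: `c1c(C)cc(cc1C)Cc1n(COC[CH:4]=[CH2:1])c(=O)[nH]c(=O)c1CC.C1CCCC([C:8]#[N+:9][O-:3])C1>>c1(=O)n(c(Cc2cc(C)cc(C)c2)c(c([nH]1)=O)CC)COC[C@H:4]1[O:3][N:9]=[C:8]([CH2:1]1)C1CCCCC1`. C1 is a terminal methylene carbon bearing only hydrogens. Its neighbour C4 carries a methylene, an ether oxygen and a second methylene that lead to a ring nitrogen. On the other partner, C8 carries a cyclohexyl ring and is bonded to N9, and N9 is bonded to O3.

B: What kind of step is this?

A: In kind, the step is a cycloaddition of a nitrile oxide to a terminal alkene.

B: Which bonds change?

A: C1-C8 and C4-O3 form, C1-C4 becomes a single bond, and C8-N9 goes from a triple to a double bond. The product holds a new five-membered ring.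

B: What would one expect from the structures?

A: The forecaster judged that the alkene would not be strongly activated. It thought the uracil unit too remote to affect the alkene electronically. It expected a barrier close to that of a simple alkyl nitrile oxide adding to propene. It reasoned that dispersion contact within the large system should lower that value slightly.

B: And the two forming bonds?

A: The forecaster reasoned that C1-C8 should be the shorter one because C1 should be accessible and C8 should carry the larger orbital coefficient. The forecaster argued that the substituent on C4 should keep O3 farther off.

B: What does the saddle point look like?

A: The computed structure shows lengths of 2.17 Å for C1-C8 and 2.30 Å for C4-O3 at the saddle. The guess of 2.24 Å for C1-C8 proved 0.07 Å too long. Turning to the carbon-oxygen contact, the guess of 2.42 Å for C4-O3 came out 0.12 Å too long.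

B: Which partner gives electrons, and what is the state of the bonds there?

A: Bond orders (Wiberg) and charges were taken from GFN2-xTB. The substrate has given up electron density at the saddle point, and the cyclohexyl nitrile oxide has taken up electron density at the saddle point. The two new contacts show a bond order of 0.26 for C1-C8 at the saddle point and a bond order of 0.18 for C4-O3. Among the bonds present in the reactants, the same saddle point has a bond order of 1.69 for C1-C4, a bond order of 2.12 for C8-N9 and a bond order of 1.34 for N9-O3.

B: And in the product?

A: The new ring has C1-C8 at 1.51 Å in the path's last minimum and C4-O3 measuring 1.45 Å at the path's product end.

B: How large is the barrier?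

A: Geometries and energies come from the neural network potential OrbMol v2. The potential was fitted to ωB97M-V/def2-TZVPD. A small network trained on related steps at the potential's target DFT level corrected both geometries and energies. Counting starts at the separate molecules, in gas-phase electronic energy. The computation shows a 10.0 kcal/mol barrier. The blind forecast of 9.0 kcal/mol for the barrier ended up 1.0 kcal/mol too low. The barrier belongs to a single starting conformer.

B: And the energy balance of the whole step?

A: The computed balance is a -52.7 kcal/mol reaction energy between the separate, relaxed molecules of both sides.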